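Start with the two molecules on the board, and with what sits on each reacting atom. Here is the step as drawn: `O=[C:7]=[C:2](F)F.CCCC[C:3]#[CH:5]>>CCCC[C:3]1=[CH:5][C:2](F)(F)[C:7]1=O`. In the ketene, C7 carries the oxygen and C2 carries two fluorine atoms. In the alkyne, C3 carries a butyl chain and C5 carries a hydrogen, which makes C5 the terminal carbon. The step drawn here, read from left to right, is a [2+2] cycloaddition of a ketene with an alkyne to a cyclobutenone.

Now read the drawing bond by bond. Two bonds form, C2-C5 and C7-C3. C2-C7, the double bond of the ketene, drops to a single bond. C3-C5 is a triple bond on the left of the arrow and a double bond on the right. The product holds a four-membered ring. Walk round it with your finger: C7, C3, C5, C2, and back to C7. You will see that C7 still has its oxygen, C2 still has both fluorine atoms, C3 still has the butyl chain and C5 still has its hydrogen. So the carbon with the fluorine atoms ends up bonded to the terminal carbon of the alkyne, and the carbon with the oxygen ends up bonded to the carbon with the chain. That gives you two new bonds to watch on one path.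

Now for the terms of the calculation: here the level is B3LYP-D3(BJ)/def2-SVP in the gas phase, energies are told in electronic energy and a barrier is measured from the complex of the two partners, save where something else is named. For the bonds, bond orders are Wiberg bond orders in the IAO basis.

Where does the transition state lie? The transition state is reached at 19% of the stretch of the path in which the bonds change. How high does it stand? In the calculation the climb comes out as a barrier of 8.2 kcal/mol at B3LYP-D3(BJ)/def2-SVP in the gas phase, in electronic energy, above the complex of the two partners. Right beside it stands a barrier of 10.5 kcal/mol at ωB97M-V/def2-TZVP//B3LYP-D3(BJ)/def2-SVP in the gas phase, in electronic energy, above the complex of the two partners. Now put your eye on the pairs C2 and C5, C7 and C3: 19% into the stretch of the path in which the bonds change, the electronic energy at B3LYP-D3(BJ)/def2-SVP in the gas phase stands at 8.2 kcal/mol above the complex of the two partners; C2-C5 is 2.71 Å long (bond order 0.11), C7-C3 is 1.91 Å long (0.37).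

How far have the bond changes come at the transition state? Judged by how far the bond changes have come at the transition state, 24% on average (under 40% early, over 60% late), the transition state is early; the per cent of the stretch says where it lies on the way, which is another measure. Which of your two new bonds has come further there? C7-C3 is further along than C2-C5 at the transition state. And along the whole path, do the two bonds change together or one after the other? Along the path C2-C5 lags behind C7-C3. C7-C3 has made half of its change by 23% of the stretch of the path in which the bonds change, and C2-C5 has made half of its change by 64% of that stretch. Along the path the bonds change in one stage.

Now return to C2-C5 and C7-C3: 99% into the stretch of the path in which the bonds change, the electronic energy at B3LYP-D3(BJ)/def2-SVP in the gas phase stands at 32.7 kcal/mol below the complex of the two partners; C2-C5 is 1.63 Å long (bond order 0.91), C7-C3 is 1.49 Å long (0.96). From the point at 99% of that stretch the energy has 36.0 kcal/mol yet to fall to the minimum at the product end of the path. The step carries a reaction energy of -68.7 kcal/mol at B3LYP-D3(BJ)/def2-SVP in the gas phase, in electronic energy, between the minima at the two ends of the path.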